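Notes to self on the shift from `CC(=O)[CH2:9][C:8]#[N:2]` to `[C-:8]#[N+:2][CH2:9]C(C)=O`. Read the drawing before anything else. C9 is a methylene carbon. On one side it carries an acetyl group, a carbonyl carbon with a methyl on it. On the other side it carries the cyano group, attached through C8, and C8 is triply bonded to N2. In the product the same methylene is attached through N2, which now bears a formal positive charge, and C8 is terminal with a formal negative charge. Two bonds are involved: C9-N2 forms and C9-C8 breaks. The triple bond is drawn triple on both sides. C9, C8 and N2 are the only reacting atoms, so the transition state is a ring of three atoms.

What would one expect from the structures alone? The forecaster pictured C9 sliding across the cyano group and sitting over its middle at the top of the path. It reasoned that this bridged arrangement would separate charge, with C9 turning cation-like. The forecaster argued that the neighbouring acetyl carbonyl should give such a carbon poor support, so it expected the barrier to stand somewhat above that of a plain alkyl case. The forecaster thought the product side would pull on the transition state, but it judged the bridge symmetric enough that the transition state should be central. On sequence, the forecaster expected C9-C8 to stretch before C9-N2 tightens. It also expected a single smooth passage, with no intermediate on the way.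

Conventions before any number goes down. For the energies, the level is B3LYP-D3(BJ)/def2-SVP in the gas phase and the energies are given in electronic energy, unless something else is named; a barrier is counted from the minimum at the reactant end of the path. For the bonding, by bond order is meant the Wiberg bond order in the IAO basis, by charge the IAO charge.

Now walk the path from the reactant end. The place to stop is the top, and the thing to look at there is how C9 is shared between the two ends of the cyano group. The calculation gives that at 47% of the stretch of the path in which the bonds change the electronic energy at B3LYP-D3(BJ)/def2-SVP in the gas phase is 63.8 kcal/mol above the minimum at the reactant end of the path, with C9-N2 at 1.81 Å (bond order 0.48), C9-C8 at 1.80 Å (0.52). As for where the top lies, the transition state comes at 47% of the stretch of the path in which the bonds change. On its position: the blind forecast that the transition state would be central holds: judged by how far the bond changes have come, the transition state is central.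

How high is the climb? The calculation gives a barrier of 63.8 kcal/mol in electronic energy above the minimum at the reactant end of the path at B3LYP-D3(BJ)/def2-SVP in the gas phase. Single points on the same geometries give a barrier of 58.4 kcal/mol in electronic energy above the minimum at the reactant end of the path at ωB97M-V/def2-TZVP//B3LYP-D3(BJ)/def2-SVP in the gas phase. On the height: the blind forecast of 43.0 kcal/mol for the barrier in electronic energy above the minimum at the reactant end of the path at B3LYP-D3(BJ)/def2-SVP in the gas phase came out 20.8 kcal/mol too low.

Next, the product side of the top. Keep watching the same two contacts of C9, and check the energy again. The calculation gives that at 74% of the stretch of the path in which the bonds change the electronic energy at B3LYP-D3(BJ)/def2-SVP in the gas phase is 55.0 kcal/mol above the minimum at the reactant end of the path, with C9-N2 at 1.60 Å (bond order 0.78), C9-C8 at 2.05 Å (0.20).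

Do the two bonds change one after the other? The midpoints are what the calculation offers here. For the old bond, C9-C8 is half changed at 46% of the stretch of the path in which the bonds change. For the new bond, C9-N2 is half changed at 50% of that stretch. On the sequence: the blind forecast that C9-C8 would change before C9-N2 along the path stays open: the calculation does not settle it.

Remaining question: what is the shape of the passage as a whole? On that: the forecast that the path would run in one stage holds: along the path the bonds change in one stage.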